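The difluoromethyl member: `C/[N+:8]([O-:6])=[CH:7]/C1CC1.FC(F)C[C:2]#[CH:4]>>C[N:8]1[O:6][CH:4]=[C:2](CC(F)F)[C@H:7]1C1CC1`. The fluoro member: `C/[N+:8]([O-:6])=[CH:7]/C1CC1.FC[C:2]#[CH:4]>>C[N:8]1[O:6][CH:4]=[C:2](CF)[C@@H:7]1C1CC1`.

Taken from left to right as drawn, the one reaction is a 1,3-dipolar cycloaddition of a nitrone to an alkyne and so is the other.

The single change from one member to the other is one group: a difluoromethyl group in the difluoromethyl member, a fluorine atom in the fluoro member. On the left-hand side of each reaction stand two separate molecules. One is the nitrone, with N8 bonded to O6 and to C7, a methyl group on N8 and a cyclopropyl group on C7. The other is a terminal alkyne, whose triple bond joins C2 and C4. On the right-hand side stands one molecule, with a five-membered ring running through N8, O6, C4, C2 and C7. The right-hand side has two bonds that the left-hand side lacks: C7-C2 forms and O6-C4 forms. No bond between the labelled atoms is gone. C7-N8 drops to a single bond, and C2-C4 drops to a double bond. The formal charges on N8 and O6 are absent on the right-hand side. The changed group stands on the methylene carbon bonded to C2, on both sides of the reaction: one carbon removed from C2, and outside the ring on the right-hand side.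

Reaction energies are ranked with their signs, the more negative being the lower, and not ranked at 1.0 kcal/mol or less apart; only the level changes; the reaction energies stay electronic and in the gas phase; at neither level is a structure relaxed again: reactants and products stand as optimised at B3LYP-D3(BJ)/def2-SVP; one definition serves both members: right-hand side less left-hand side, taken between the separate, relaxed molecules of the two sides.

At B3LYP-D3(BJ)/def2-SVP, -50.9 kcal/mol is computed as the reaction energy of the difluoromethyl member, -52.7 kcal/mol as that of the fluoro member; the two differ by 1.8 kcal/mol, with the fluoro member the lower.

Taken at ωB97M-V/def2-TZVP, the reaction energy is -50.3 kcal/mol in the difluoromethyl member's case and -52.1 kcal/mol in the fluoro member's; the difference comes to 1.8 kcal/mol, and the lower value belongs to the fluoro member.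

The difference, the fluoro member's reaction energy less the difluoromethyl member's, is what a formal exchange would cost or give: the fluoro member's reaction forwards together with the difluoromethyl member's backwards.

From B3LYP-D3(BJ)/def2-SVP to ωB97M-V/def2-TZVP, +0.6 kcal/mol is the shift of the difluoromethyl member's reaction energy and +0.6 kcal/mol that of the fluoro member's; the difference is -1.8 kcal/mol both times: unchanged to the tenth.

For this class the count runs over 293 pairs, which draw on 297 reactions: signs aside, the median is 0.9 kcal/mol for a reaction energy's shift and 0.7 kcal/mol for a difference's change, and 1.9 kcal/mol bounds the change in eight pairs out of ten; a lower member is named at B3LYP-D3(BJ)/def2-SVP in 188 pairs; at ωB97M-V/def2-TZVP that member stays lower in 174, gives way in none, and the call is too close in 14; this pair is part of that count.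

Given a further pair from this class, take the difference as it stands at B3LYP-D3(BJ)/def2-SVP and use that value at ωB97M-V/def2-TZVP: eight pairs out of ten stay within 1.9 kcal/mol; of the 188 ranked pairs the ranking survives in 174; single reaction energies are shifted more, but less than twice as much: 0.9 kcal/mol against 0.7 kcal/mol in the median; agreement between the two settings is counted; the accuracy of either level is a separate matter.

In this pair the difference is the same to the tenth at both settings, within the rule's 1.9 kcal/mol; the fluoro member stays the lower member, at B3LYP-D3(BJ)/def2-SVP and at ωB97M-V/def2-TZVP.

How often such an estimate holds was counted on some computed cases of the class; for further cases it may hold less often.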